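`Fc1cc(F)cc(/[CH:5]=[CH:4]/[CH2:2][N:9]=[N+:8]=[N-:1])c1`

At the reactant end of the path, the azide chain N9, N8, N1 is bonded through N9 to the methylene carbon C2, and the reaction as drawn is `Fc1cc(F)cc(/[CH:5]=[CH:4]/[CH2:2][N:9]=[N+:8]=[N-:1])c1>>Fc1cc(F)cc([C@@H:5]([N:1]=[N+:8]=[N-:9])[CH:4]=[CH2:2])c1`. The step drawn here, read from left to right, is a [3,3]-sigmatropic shift of an allylic azide (Winstein rearrangement). On the left of the arrow, C2 is singly bonded to C4, C4 is doubly bonded to C5, and C5 bears the benzene ring with its two fluorine atoms in the meta positions. N1 is the free end of the chain and carries the formal negative charge, while N8 carries the formal positive charge. On the right of the arrow, N1 is bonded to C5, N9 is the free end with the formal negative charge, and C2 and C4 share a terminal double bond. There C5 carries hydrogen, N1, C4 and the ring and is drawn with one defined configuration. The two sides, set against each other, give the bond changes. N1-C5 forms. N9-C2 breaks. C4-C5 drops to a single bond, and C2-C4 rises to a double bond. The two nitrogen-nitrogen bonds are drawn double on both sides. What remains open is where on the path these changes take place, and in what order.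

For the numbers along the path, unless something else is named, an energy here is an electronic energy at B3LYP-D3(BJ)/def2-SVP in the gas phase, and a barrier is counted from the minimum at the reactant end of the path. For the changes in the bonds, the bond orders are of Wiberg's kind, in the IAO basis. The atoms to look at are N1 and C5, then N9 and C2: 4% into the stretch of the path in which the bonds change, the electronic energy at B3LYP-D3(BJ)/def2-SVP in the gas phase stands at 10.0 kcal/mol above the minimum at the reactant end of the path; N1-C5 is 2.60 Å long (bond order 0.04), N9-C2 is 1.55 Å long (0.87).

Where on the path does the transition state lie? The transition state comes at 51% of the stretch of the path in which the bonds change. The climb to it comes out as a 25.8 kcal/mol barrier in electronic energy above the minimum at the reactant end of the path at B3LYP-D3(BJ)/def2-SVP in the gas phase. Beside it stands a 28.3 kcal/mol barrier in electronic energy above the minimum at the reactant end of the path at ωB97M-V/def2-TZVP//B3LYP-D3(BJ)/def2-SVP in the gas phase. How far has the change in bond order gone there? The two forming and breaking bonds have made 54% of their change in bond order at the transition state, on average: by that measure (under 40% early, over 60% late) it is central; where it lies on the way, in per cent of the stretch, is another measure.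

Do N9-C2 and N1-C5 change together or one after the other? Along the path N9-C2 changes before N1-C5. Where does each bond reach the midpoint of its change? N9-C2 reaches half of its change at 36% of the stretch of the path in which the bonds change, and N1-C5 reaches half of its change at 62% of that stretch. Which of the two stands further on at the transition state? At the transition state, N1-C5 is less advanced than N9-C2. Along the path the bonds change in one stage.

The atoms N1, C5, N9 and C2 are again the ones to look at beyond the transition state: 75% into the stretch of the path in which the bonds change, the electronic energy at B3LYP-D3(BJ)/def2-SVP in the gas phase stands at 21.0 kcal/mol above the minimum at the reactant end of the path; N1-C5 is 1.79 Å long (bond order 0.65), N9-C2 is 2.50 Å long (0.10). At 75% of that stretch the path is not yet at its end: the energy there lies 16.8 kcal/mol above the minimum at the product end of the path. For the step as drawn, the calculation gives a reaction energy of 4.2 kcal/mol in electronic energy between the minima at the two ends of the path at B3LYP-D3(BJ)/def2-SVP in the gas phase.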